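What can be trusted before any calculation? Only the drawing: `COc1cc2c(cc1)C(=O)[C:8](=[CH2:3])CC2.C1CC[CH:7]CC1>>c1c(OC)ccc2c1CC[C:8](C2=O)[CH2:3][CH:7]1CCCCC1`. C3 is a methylene carbon, joined to C8 by a double bond and bearing two hydrogens. C8 bears the carbonyl carbon on one side and a ring methylene on the other, and it belongs to the ring fused to the methoxy-substituted benzene ring. C7 is the radical carbon of the cyclohexyl radical, a ring carbon with one hydrogen and two methylene neighbours. The change drawn is an attack of a carbon radical at the methylene end of an alkene that bears a carbonyl group.

What has to change? The C3-C7 bond forms and C3-C8 falls to a single bond; in the product, C8 carries the unpaired electron, next to the carbonyl carbon. The drawing is silent on two matters. How close are C3 and C7 in the transition state? How far has C3-C8 stretched there? The computed structure shows C3-C7 of length 2.40 Å at the saddle point, alongside a C3-C8 distance of 1.35 Å at the saddle. Can such numbers be read alone? Each needs its neighbours. For the carbon-carbon double bond of the substrate, the two sides of the step give a C3-C8 separation of 1.33 Å at the path's reactant end and a C3-C8 distance of 1.48 Å at the product end. The same comparison for the other bond brings a C3-C7 distance of 1.54 Å at the path's end.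

Distances leave the cost open. What is the barrier, and on what terms is it counted? Those terms come first: the measure is gas-phase free energy (298 K and 1 atm, low modes treated after Grimme), from the complex of the two partners. Energies and geometries were obtained with OrbMol v2, a neural network potential. The climb itself is a barrier that comes to 6.2 kcal/mol. And where does the step finish? The calculation reports a reaction energy of -28.3 kcal/mol from the first minimum to the last. The start is one located arrangement of the partners, in one conformer, which need not be the lowest. The potential was built to copy ωB97M-V with def2-TZVPD.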